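The question: which numbers can stand for the barrier of this step, and what separates them?

In the reactant `C[C:4]1(C)[C:9](c2ccc(C#N)cc2)=[CH:8][CH2:7][S:2]1(=O)=O`, C4 carries two methyl groups and is bonded to S2 and C9. C9 bears the cyanophenyl group and is double-bonded to C8, C7 is a methylene group on S2, and S2 carries two oxygen atoms. The reactant is a five-membered ring. The step as drawn is `C[C:4]1(C)[C:9](c2ccc(C#N)cc2)=[CH:8][CH2:7][S:2]1(=O)=O>>C[C:4](C)=[C:9](c1ccc(C#N)cc1)[CH:8]=[CH2:7].O=[S:2]=O`. C4-S2 and C7-S2 break, C4-C9 rises to a double bond, C8-C7 rises to a double bond, and C9-C8 drops to a single bond. As drawn, from left to right, this step is a cheletropic loss of sulfur dioxide from a 3-sulfolene to a diene.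

How high is the saddle point? What becomes of that height from one kind of energy to the next? From which minimum is it counted?

The level is ωB97M-V/def2-TZVP//B3LYP-D3(BJ)/def2-SVP in the gas phase, the energies are given in electronic energy and a barrier is counted from the reactant at its lowest located minimum, unless something else is named. The calculation places the step at a 35.2 kcal/mol barrier at ωB97M-V/def2-TZVP//B3LYP-D3(BJ)/def2-SVP in the gas phase, in electronic energy, above the reactant at its lowest located minimum. Zero-point energy comes next, and the step then has a 33.0 kcal/mol barrier at ωB97M-V/def2-TZVP//B3LYP-D3(BJ)/def2-SVP in the gas phase, in electronic energy with zero-point energy, above the reactant at its lowest located minimum. Enthalpy gives a 33.5 kcal/mol barrier at ωB97M-V/def2-TZVP//B3LYP-D3(BJ)/def2-SVP in the gas phase, in enthalpy, above the reactant at its lowest located minimum. In free energy the step shows a 32.1 kcal/mol barrier at ωB97M-V/def2-TZVP//B3LYP-D3(BJ)/def2-SVP in the gas phase, in free energy (harmonic, 1 atm), above the reactant at its lowest located minimum. The low modes after Grimme give a 32.3 kcal/mol barrier at ωB97M-V/def2-TZVP//B3LYP-D3(BJ)/def2-SVP in the gas phase, in free energy (low modes after Grimme, 1 atm), above the reactant at its lowest located minimum.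

A standard state is the reference concentration or pressure at which every species in a free energy is taken to stand. On the molar standard state the step has a 32.1 kcal/mol barrier at ωB97M-V/def2-TZVP//B3LYP-D3(BJ)/def2-SVP in the gas phase, in free energy (harmonic, 1 M), above the reactant at its lowest located minimum. The low modes after Grimme on that standard state give a 32.3 kcal/mol barrier at ωB97M-V/def2-TZVP//B3LYP-D3(BJ)/def2-SVP in the gas phase, in free energy (low modes after Grimme, 1 M), above the reactant at its lowest located minimum.

The passage between kinds of energy can also be stated as a shift at the level of the geometries. At B3LYP-D3(BJ)/def2-SVP in the gas phase, electronic energy with zero-point energy in place of electronic energy lowers the barrier, counted from the reactant at its lowest located minimum, by 2.2 kcal/mol. At B3LYP-D3(BJ)/def2-SVP in the gas phase, free energy (harmonic, 1 atm) in place of electronic energy lowers the barrier, counted from the reactant at its lowest located minimum, by 3.1 kcal/mol.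

The barriers so far start from the reactant at its lowest located minimum. The path has a starting point of its own as well, the minimum at its reactant end. From there the step shows a 35.1 kcal/mol barrier at ωB97M-V/def2-TZVP//B3LYP-D3(BJ)/def2-SVP in the gas phase, in electronic energy, above the minimum at the reactant end of the path.

Where does the step lead? The products are `C=CC(=C(C)C)c1ccc(C#N)cc1` and `O=S=O`. The step comes out with a reaction energy of 2.2 kcal/mol at B3LYP-D3(BJ)/def2-SVP in the gas phase, in electronic energy, between the minima at the two ends of the path. The calculation gives a reaction energy of 14.0 kcal/mol at ωB97M-V/def2-TZVP//B3LYP-D3(BJ)/def2-SVP in the gas phase, in electronic energy, between the minima at the two ends of the path.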